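`C[N+:3](=[CH2:8])[N-:5]C(=O)C(F)(F)F.C/[CH:9]=[CH:6]/CO>>C[N:3]1[CH2:8][C@H:6](CO)[C@@H:9](C)[N:5]1C(=O)C(F)(F)F`

`C[N+:3](=[CH2:8])[N-:5]C(=O)C(F)(F)F.CO/[CH:6]=[CH:9]/C>>CO[C@H:6]1[CH2:8][N:3](C)[N:5](C(=O)C(F)(F)F)[C@@H:9]1C`

One class holds both reactions shown: taken from left to right as drawn, either one is a 1,3-dipolar cycloaddition of an azomethine imine to an alkene.

Swap one group on the alkene and you have the whole change: the hydroxymethyl member carries a hydroxymethyl group on C6, the methoxy member a methoxy group on that same carbon. On the left-hand side of each reaction stand two molecules. One is the azomethine imine, the same in both: N3 carries a methyl group and a positive charge and is double-bonded to the methylene carbon C8, while N5, bonded to N3, carries a negative charge and the trifluoroacetyl group. The other is the alkene, with a double bond between C6 and C9 and a methyl group on C9. On the right-hand side stands a single molecule with a five-membered ring made of N3, C8, C6, C9 and N5. Two bonds are new there: C8-C6 and N5-C9. C8-N3 drops to a single bond, C6-C9 drops to a single bond, and the two formal charges are gone. The changed group sits on C6 on each side, an atom whose bonds change. On the left-hand side C6 is an alkene carbon; on the right-hand side it is a ring carbon between C8 and C9. In the methoxy member the group's oxygen is bonded directly to C6. In the hydroxymethyl member the group's methylene carbon is bonded to C6, and the oxygen is bonded to that methylene carbon.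

Both reaction energies are defined alike: the difference between the separate, relaxed molecules of the two sides, with the left-hand side subtracted; the structures of reactants and products were optimised once, in the gas phase, and both media use them; the reaction energies compared are electronic ones, from the single level B3LYP-D3(BJ)/def2-SVP; reaction energies are ranked with their signs, the more negative being the lower, and not ranked at 1.0 kcal/mol or less apart. The hydroxymethyl member's reaction energy in the gas phase amounts to -46.8 kcal/mol, the methoxy member's to -41.8 kcal/mol, so that the hydroxymethyl member lies 5.0 kcal/mol lower. In a conductor-like polarizable continuum model of toluene, -44.4 kcal/mol is computed as the reaction energy of the hydroxymethyl member, -39.5 kcal/mol as that of the methoxy member; the hydroxymethyl member's reaction energy is the lower of the two, by 4.9 kcal/mol. The difference, the methoxy member's reaction energy less the hydroxymethyl member's, is what a formal exchange would cost or give: the methoxy member's reaction forwards together with the hydroxymethyl member's backwards. The shifts from the gas phase to the conductor-like model of toluene are +2.4 kcal/mol (the hydroxymethyl member) and +2.3 kcal/mol (the methoxy member); that takes the difference from +5.0 kcal/mol to +4.9 kcal/mol: a change of 0.1 kcal/mol. For 288 counted pairs from 303 reactions of the class, 0.4 kcal/mol is the median size of a difference's change, 2.9 kcal/mol that of a reaction energy's shift; in eight pairs out of ten the change is 0.8 kcal/mol or less; for the 200 pairs that can be ranked in the gas phase, the ranking in the conductor-like model of toluene is the same in 184, reversed in none and too close to call in 16; the pairs counted for the class include this pair. For one more pair from the class, no correction is applied: the difference in the gas phase is taken over in the conductor-like model of toluene, and eight times out of ten that misses by 0.8 kcal/mol or less; the ranking is kept in 184 of 200 ranked pairs; single reaction energies are shifted at least twice as much, 2.9 kcal/mol against 0.4 kcal/mol in the median; the counts compare one setting with the other and give no verdict on the continuum model. This pair: a change of 0.1 kcal/mol in the difference, within the 0.8 kcal/mol that covers eight pairs in ten; the ranking is the same both times: the hydroxymethyl member lies lower in the gas phase and in the conductor-like model of toluene.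

How often such an estimate holds was counted on some computed cases of the class; for further cases it may hold less often.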